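What barrier does the step `CCC/[C:2](C)=[S+:8]/[O-:6].c1coc(C[C:3]#[CH:5])n1>>CCC[C@:2]1(C)[S:8][O:6][CH:5]=[C:3]1Cc1ncco1` have, and what does its transition state look like?

The forecaster reasoned that an alkyne would be a poorer partner for this sulfine than an alkene. As drawn, from left to right, this step is a 1,3-dipolar cycloaddition of a sulfine (a thiocarbonyl oxide) to an alkyne. Partner A is `CCC/[C:2](C)=[S+:8]/[O-:6]`, which bears C2, O6 and S8, and partner B is `[CH:5]#[C:3]Cc1ncco1`, which bears C3 and C5. In partner A, C2 carries a propyl and a methyl group and is double-bonded to S8, and S8 carries O6. In partner B, C3 carries the oxazolylmethyl group and C5 is the terminal alkyne carbon with its hydrogen. Two bonds form, C2-C3 and O6-C5, while C2-S8 drops to a single bond and C3-C5 drops to a double bond. The product has a ring of five atoms: C2, C3, C5, O6 and S8.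

The forecaster reasoned that building a quaternary carbon at C2 would raise the barrier. It reasoned that the loss of conjugation in the sulfine would raise it as well. The forecaster assumed that the oxazolylmethyl group would act as an ordinary alkyl substituent with little electronic influence on the alkyne. The forecaster judged that the barrier should lie near the middle of the range for such additions, since the dipole would be weakly polarized (probably a mistake, as the S-O bond of a sulfine is strongly polar) and the alkyne would be unactivated.

The forecaster argued that C2-C3 would form from larger atoms and would be the more advanced of the two new bonds. It reasoned that O6-C5 would lag slightly as the softer, more distant end, though calling it softer was a mistake, since oxygen is the harder end of a sulfine. The forecaster expected O6-C5 to be a little longer than C2-C3 at the transition state. The forecaster concluded that distances of that size would leave the ring only partly closed, and it inferred a transition state roughly midway between reactants and product, a central one.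

The optimised saddle point carries a single imaginary frequency of 469i cm-1, and along the path the bonds change in one stage. How far apart are the reacting atoms there? On the carbon-carbon side the structure has C2-C3 at 2.32 Å at the transition state. The forecast of 2.20 Å for C2-C3 is 0.12 Å shorter than the calculated value and counts as a hit. On the carbon-oxygen side the structure has O6-C5 at 2.06 Å. The forecast of 2.30 Å for O6-C5 is 0.24 Å longer than the calculated value. The guess that O6-C5 would be longer than C2-C3 does not hold. The same two bonds end up as C2-C3 at 1.53 Å at the product end of the path and O6-C5 at 1.35 Å. In the motion across the saddle point, of the stretching of the two forming bonds in the imaginary mode, C2-C3 makes up 53%.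

How high is the step? The level is ωB97X-D/def2-TZVP//B3LYP-D3(BJ)/def2-SVP in the gas phase and the energies are given in electronic energy with zero-point energy, unless something else is named; a barrier is counted from the separated molecules. Deforming the two molecules to their saddle-point shapes costs energy, and the electronic distortion energy of partner A at B3LYP-D3(BJ)/def2-SVP in the gas phase, 17.1 kcal/mol, is larger than that of partner B, 12.3 kcal/mol. The 17.1 kcal/mol of electronic energy to distort partner A, the 12.3 kcal/mol of electronic energy to distort partner B and the electronic interaction energy of -16.0 kcal/mol between them add up to the barrier of 13.4 kcal/mol in electronic energy above the separated molecules at B3LYP-D3(BJ)/def2-SVP in the gas phase. For the frontier orbitals of the two molecules, the gap from the HOMO of partner A to the LUMO of partner B at B3LYP-D3(BJ)/def2-SVP, 6.0 eV, is larger than the gap from the HOMO of partner B to the LUMO of partner A at B3LYP-D3(BJ)/def2-SVP, 5.2 eV. The height that answers the question is a barrier in electronic energy with zero-point energy above the separated molecules at ωB97X-D/def2-TZVP//B3LYP-D3(BJ)/def2-SVP in the gas phase that comes to 28.3 kcal/mol. The blind forecast of 22.0 kcal/mol for the barrier in electronic energy with zero-point energy above the separated molecules at ωB97X-D/def2-TZVP//B3LYP-D3(BJ)/def2-SVP in the gas phase lies 6.3 kcal/mol under the calculated value. Beyond the saddle point the path ends at a reaction energy of -42.9 kcal/mol in electronic energy with zero-point energy between the separate, relaxed molecules of the two sides at ωB97X-D/def2-TZVP//B3LYP-D3(BJ)/def2-SVP in the gas phase.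

What remains is the look of the transition state. Charges are IAO charges and bond orders are Wiberg bond orders in the IAO basis, at B3LYP-D3(BJ)/def2-SVP. The two new bonds stand at a bond order of 0.31 for C2-C3 at the transition state and a bond order of 0.34 for O6-C5. Within the old framework the structure has a bond order of 1.31 for C2-S8, a bond order of 2.48 for C3-C5 and a bond order of 1.12 for S8-O6. Among the atoms that close the ring, oxygen has a charge of -0.82 e on O6 at the reactant end of the path and a charge of -0.69 e on O6 at the transition state. For the terminal alkyne carbon the pair is a charge of -0.21 e on C5 at the reactant end of the path and a charge of -0.12 e on C5 at the transition state. How far have the new bonds come? C2-C3 has covered 31% of the way to its product bond order, and O6-C5 has covered 30% of the way to its product bond order. C2-C3 and O6-C5 are about equally far along at the transition state, with a synchronicity of 0.99 at the transition state. The two forming bonds have made 31% of their change in bond order on average at the transition state. The blind forecast that the transition state would be central does not hold: the transition state is early.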